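`CN(C)C(=O)[C@H]1C[C@@H:5]2[CH:8]=[CH:2][C@H:6]1[N:9]=[N:4]2`

Own notes on this one: C5 and C6 each carry one hydrogen, C6 is joined to the ring carbon bearing the dimethylamide group, and C5 is joined to a ring methylene: `CN(C)C(=O)[C@H]1C[C@@H:5]2[CH:8]=[CH:2][C@H:6]1[N:9]=[N:4]2>>CN(C)C(=O)[C@H]1C[CH:5]=[CH:8][CH:2]=[CH:6]1.[N:4]#[N:9]`.

The step drawn here, read from left to right, is a retro-Diels-Alder loss of dinitrogen from the bicyclic adduct of an azine and an alkene.

The left side is a single molecule, `CN(C)C(=O)[C@H]1C[C@@H:5]2[CH:8]=[CH:2][C@H:6]1[N:9]=[N:4]2`, a bicycle with C5 and C6 as its bridgeheads. Three two-atom bridges run between them: C8 and C2, joined by a double bond; N4 and N9, also joined by a double bond; and the saturated pair, the amide-bearing carbon and the methylene. The right side holds two molecules. One is `CN(C)C(=O)[C@@H]1C=CC=CC1`, a six-membered carbon ring with two double bonds. The other is `N#N`, dinitrogen, made of the two former bridge nitrogens.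

C5-N4 and N9-C6 break, and those are the only drawn bonds lost. No bond forms between atoms that were unbonded on the left. C5-C8 rises to a double bond, and C6-C2 rises to a double bond. C2-C8 drops to a single bond. N4-N9 rises to a triple bond. C5 and C6 are drawn as stereocentres on the left and as alkene carbons on the right.

The two levels differ in how the energy is computed, not in the structures: the geometries are those of B3LYP-D3(BJ)/def2-SVP; the energies are electronic, in the gas phase; each reaction energy is taken between the separate, relaxed molecules of the two sides.

This step's reaction energy is -35.5 kcal/mol at B3LYP-D3(BJ)/def2-SVP and -41.7 kcal/mol at B3LYP-D3(BJ)/def2-TZVP; that is a shift of -6.2 kcal/mol.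

In this class, with 538 steps counted, the shift has its median at -5.9 kcal/mol; -6.4 kcal/mol to -5.3 kcal/mol holds eight of ten; among those counted, this step lies inside that span.

With a further step of this class in hand, the class's rule gives that step's reaction energy at B3LYP-D3(BJ)/def2-TZVP as the one at B3LYP-D3(BJ)/def2-SVP less 5.9 kcal/mol, allowing 0.6 kcal/mol, that span's farthest reach from its median; the margin tells how well the one level can stand in for the other in this class, not how accurate either is.

This step by the rule: -35.5 kcal/mol less 5.9 kcal/mol comes to -41.4 kcal/mol; the calculation at B3LYP-D3(BJ)/def2-TZVP has -41.7 kcal/mol; the two values lie 0.3 kcal/mol apart, inside the margin.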